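Student: When this diazo ester meets cyclopropene, what happens to the bonds along the way, and how high is the hill?

Start at the reactant end, with both molecules intact. One is `CC[C:4](C(=O)OC)=[N+:5]=[N-:1]`. Its carbon C4 carries an ethyl group and a methyl ester group, and it is drawn with a double bond to N5, which bears a formal positive charge. N5 in turn is drawn with a double bond to the terminal nitrogen N1, which bears the formal negative charge. The other molecule is `C1[CH:3]=[CH:6]1`, a ring of three carbons in which C3 and C6 share the double bond and the remaining carbon is a methylene.

Now compare with the product, `CC[C@:4]1(C(=O)OC)[N:5]=[N:1][C@H:6]2C[C@@H:3]12`. Two new bonds appear: C4-C3 forms and N1-C6 forms. Within the old cyclopropene, C3-C6 drops to a single bond, and on the diazo side C4-N5 drops to a single bond as well. N5 and N1 are drawn with a double bond on both sides of the arrow, and the formal charges are gone. The atoms C4, N5, N1, C6 and C3 make up a new ring of five, joined to the three-membered ring along the C3-C6 edge. The whole change reads `CC[C:4](C(=O)OC)=[N+:5]=[N-:1].C1[CH:3]=[CH:6]1>>CC[C@:4]1(C(=O)OC)[N:5]=[N:1][C@H:6]2C[C@@H:3]12`.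

That leaves these questions. Does the path pass through an intermediate or go in one sweep? Where along it is the top, how high is that top, and how far apart are the reacting atoms there? And where does the energy end up once the ring is closed?

Two conventions are needed to read what comes. On the energies, barriers are counted from the complex of the two partners; unless something else is named they are given in electronic energy, in the gas phase, at B3LYP-D3(BJ)/def2-SVP. On the bonds, bond orders are Wiberg bond orders in the IAO basis and charges are IAO charges.

As for the overall form, the path has a single stage. The thing to watch at the summit is the pair of gaps between the two molecules, C4 to C3 and N1 to C6. The reacting atoms form a ring of five atoms at the saddle point, with the ester carbonyl group s-trans to the reacting C4-N5 double bond, and at 31% of the stretch of the path in which the bonds change the electronic energy at B3LYP-D3(BJ)/def2-SVP in the gas phase is 11.9 kcal/mol above the complex of the two partners, with C4-C3 at 2.29 Å (bond order 0.27), N1-C6 at 2.32 Å (0.26). On the position of that summit, judged by how far the bond changes have come, the transition state is early.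

The height of the hill is an 11.9 kcal/mol barrier in electronic energy above the complex of the two partners at B3LYP-D3(BJ)/def2-SVP in the gas phase. A single-point energy on the same geometries yields a 14.3 kcal/mol barrier in electronic energy above the complex of the two partners at ωB97M-V/def2-TZVP//B3LYP-D3(BJ)/def2-SVP in the gas phase.

What remains is the product end. Look again at the same two contacts, now as the ring bonds of the bicyclic product, and at the energy relative to where you started: at 100% of the stretch of the path in which the bonds change the electronic energy at B3LYP-D3(BJ)/def2-SVP in the gas phase is 40.5 kcal/mol below the complex of the two partners, with C4-C3 at 1.59 Å (bond order 0.94), N1-C6 at 1.57 Å (0.95).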